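Nothing gets taken on trust here, so begin at the reactant end, where the two molecules still stand apart as drawn. One partner is `CC(=O)[CH:2]=[N+:9]=[N-:3]`. Its C2 carries one hydrogen and an acetyl group and is joined to N9, and N9 is joined to the terminal N3. As drawn, N9 bears the positive formal charge and N3 the negative one. The other partner is `CC(=O)[C:8](C)=[CH2:7]`. Its C7 is a methylene end, and C8 carries a methyl group and an acetyl group.

What has to happen to reach `CC(=O)[C@@H:2]1[N:9]=[N:3][C@:8](C)(C(C)=O)[CH2:7]1`? Two new bonds are needed. C2-C7 forms, and N3-C8 forms. With them a ring of five atoms closes in the product, made of C2, N9, N3, C8 and C7. Inside that ring C2-N9 drops to a single bond, and C7-C8 drops to a single bond as well. The formal charges on the two nitrogen atoms are gone in the product as drawn.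

The drawings leave several things open. How many stages does the change take? Where on the way does the energy reach its top, and how high is that top? How long are the two new bonds there, and how much bonding do they already hold?

Any answer in terms of bonding needs a definition: charges are IAO charges and bond orders are Wiberg bond orders in the IAO basis. On the number of stages, along the path the bonds change in one stage. An energy is worthless until its convention is fixed, and so a second statement is due: what follows is electronic energy at B3LYP-D3(BJ)/def2-SVP in the gas phase wherever nothing else is named, with each barrier counted from the complex of the two partners.

Now to the top of the path. The thing to look at there is the pair of gaps across which the five reacting atoms close their ring, one from C2 to C7 and one from N3 to C8. In the calculation, at 36% of the stretch of the path in which the bonds change the electronic energy at B3LYP-D3(BJ)/def2-SVP in the gas phase is 15.2 kcal/mol above the complex of the two partners, with C2-C7 at 2.12 Å (bond order 0.42), N3-C8 at 2.36 Å (0.24). Is this point the saddle point itself? Yes: the transition state lies at 36% of the stretch of the path in which the bonds change. As for how to class such a position, judged by how far the bond changes have come, the transition state is early.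

A sceptic asks next whether the height depends on the method. The path's own level yields a barrier in electronic energy above the complex of the two partners at B3LYP-D3(BJ)/def2-SVP in the gas phase that comes to 15.2 kcal/mol. A single-point energy on the same geometry yields a barrier in electronic energy above the complex of the two partners at ωB97M-V/def2-TZVP//B3LYP-D3(BJ)/def2-SVP in the gas phase that comes to 17.5 kcal/mol.

What remains is the far side of the top. How far does each new bond have to travel until its change has reached the midpoint? For the carbon-carbon contact, C2-C7 is half changed at 40% of the stretch of the path in which the bonds change. For the nitrogen-carbon contact, N3-C8 is half changed at 59% of that stretch.

One further look is worth taking beyond both of these marks, again at the same two distances and at the energy relative to the starting complex. There the computed path shows that at 77% of the stretch of the path in which the bonds change the electronic energy at B3LYP-D3(BJ)/def2-SVP in the gas phase is 4.1 kcal/mol below the complex of the two partners, with C2-C7 at 1.60 Å (bond order 0.92), N3-C8 at 1.98 Å (0.63).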